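`C1CCC([S@:7]([S:9][CH3:1])=[O:3])C1`

What happens to the atoms in this step, and what barrier does it have in two kinds of calculation? Start with the groups on the reacting atoms, as drawn: S7 bears a cyclopentyl ring, the doubly bonded O3 and S9, while S9 bears the methyl carbon C1, and H1 is one of the three hydrogens on C1: `C1CCC([S@:7]([S:9][CH3:1])=[O:3])C1>>[CH2:1]=[S:9].C1CCC([S:7][OH:3])C1`. The step drawn here, read from left to right, is a syn elimination of a thiosulfinate over five centres, giving a thiocarbonyl compound and a sulfenic acid. H1 passes from C1 to O3: the H1-C1 bond breaks and the H1-O3 bond forms. The S9-S7 bond breaks in the same step, which splits the molecule into two products. At the saddle point H1, C1, S9, S7 and O3 make up a ring of five atoms. C1-S9 rises to a double bond, leaving C1 a methylene end. S7-O3 drops to a single bond, and S7 now bears the cyclopentyl ring and a hydroxyl group made of O3 and the former H1. Geometries from B3LYP-D3(BJ)/def2-SVP; on them electronic energies in the gas phase, barriers from the reactant at its lowest located minimum. From B3LYP-D3(BJ)/def2-SVP to ωB97M-V/def2-TZVP this step's barrier goes from 18.1 kcal/mol to 28.7 kcal/mol: by +10.6 kcal/mol. The median move among 96 steps of its class computed alike is +10.6 kcal/mol; eight of ten are found in the span from +9.5 kcal/mol to +11.8 kcal/mol: this step lies inside that span. The barrier at ωB97M-V/def2-TZVP of a next step computed alike is estimated by its barrier at B3LYP-D3(BJ)/def2-SVP with the class's median added, give or take 1.2 kcal/mol: no fewer than eight of ten counted steps lay within the allowance. Left as it stands, this step's 18.1 kcal/mol at B3LYP-D3(BJ)/def2-SVP lies 10.6 kcal/mol from its barrier at ωB97M-V/def2-TZVP; adding the median gives 28.7 kcal/mol and leaves 0.0 kcal/mol: within the allowance. The 96 steps counted include this step.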